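How high is the barrier for this step, and how long are the two changing bonds at its transition state: `c1c(cc(C(F)(F)F)cc1C(F)(F)F)CO[C@H]1[C@@H]([C@@H]([N:6](C[C@H]2NC(=O)CC2)CCC[CH2:2][Br:1])CC1)c1ccccc1>>C1C[CH2:2][N+:6](C[C@H]2NC(CC2)=O)([C@H]2CC[C@@H](OCc3cc(cc(C(F)(F)F)c3)C(F)(F)F)[C@@H]2c2ccccc2)C1.[Br-:1]`?

The forecaster's first thought on seeing these structures was that two neutral centres would become a cation and an anion. It reasoned that charge would have to separate, and that nothing would cushion the developing ions in the gas phase. It judged this to be the main source of the barrier.

Look at what is drawn. On the left, N6 carries a methylene on the lactam ring, a substituted cyclopentane ring and a chain of four carbons. That chain ends at C2, which bears Br1. N6-C2 forms and C2-Br1 breaks. The product is a cation with a five-membered ring, and bromide appears as an anion.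

The forecaster thought two things should raise the barrier. It reasoned that the short tether would bend the line through nitrogen, C2 and bromine somewhat. It reasoned that nitrogen would have to pyramidalise further and push its substituents together, and that this should cost energy.

The forecaster expected help from the unhindered primary carbon C2 and from bromide as a good leaving group. It thought the large, polarisable molecule would stabilise the ion pair. It pictured the lactam nitrogen-hydrogen group reaching the departing bromide in a weak contact that would lower the barrier. It thought the ring with the two trifluoromethyl groups might offer further stabilisation.

Then the forecaster judged these factors together and fixed on a figure for the barrier. The forecaster expected the carbon-bromine bond to be stretched well beyond its normal length at the transition state. It expected the forming bond to be clearly longer than a finished bond.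

The change drawn is a displacement of bromide by an amine of the same chain, which closes a ring.

The energies and coordinates rest on OrbMol v2, which is a neural network potential.

For the numbers that follow, the zero is the minimum at the start of the path, in gas-phase electronic energy.

The step has a barrier of 30.4 kcal/mol. The blind guess of 24.0 kcal/mol for the barrier proved 6.4 kcal/mol too low. The calculation also gives a 7.6 kcal/mol reaction energy from one end of the path to the other, with the products still together as an ion pair. The path was traced from one starting conformer.

Now the transition state itself. The Wiberg bond orders are those of GFN2-xTB. The saddle point carries a bond order of 0.37 for N6-C2 at the transition state beside a bond order of 0.51 for C2-Br1.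

Next, the carbon-bromine bond. The reactant has C2-Br1 measuring 1.95 Å at the reactant end. The computed saddle point has C2-Br1 of length 2.54 Å in the transition structure. The forecast of 2.52 Å for C2-Br1 proved 0.02 Å too short.

That leaves the new bond of the ring. The product has N6-C2 at 1.52 Å at the end of the path. In the computed saddle point the same pair of atoms shows N6-C2 measuring 1.97 Å at the saddle point. The guess of 2.07 Å for N6-C2 turned out 0.10 Å too long. The potential stands in for ωB97M-V/def2-TZVPD. The reaction energy is uphill only because nothing solvates the ions in the gas phase: in a polar solvent such a ring closure runs downhill, to the ammonium salt.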